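`[Au+:5]<-1(<-[C:1](C)#[C:3]1c1ccc(-c2nc(cc(C)c2)C(=O)Nc2nn[nH]n2)cc1[NH2:4])<-[C:2]1N(c2c(C)cccc2C)C=CN1c1c(cccc1C)C>>[Au:5](<-[C:2]1N(c2c(C)cccc2C)C=CN1c1c(cccc1C)C)[C:3]1c2ccc(cc2[NH2+:4][C:1]=1C)-c1nc(C(Nc2n[nH]nn2)=O)cc(C)c1`
You asked what this gold step does, and the walk begins at the far end of the drawing, at the tetrazole ring, which holds four nitrogens and one carbon. OrbMol v2 (a neural network potential) produced both geometries and energies. The carbon of that ring is bonded to an amide nitrogen, and the amide carbonyl sits on a pyridine ring that also carries a methyl group. Next to the pyridine nitrogen, on its other side, a benzene ring is attached. On this benzene ring the alkyne carbon C3 sits para to the pyridine, and the amine nitrogen N4 sits ortho to C3. C3 is triple-bonded to C1, and C1 carries a methyl group. That brings us to the metal, where Au5 holds C3 and C1 side-on. In the starting complex Au5 carries a dixylyl imidazolylidene carbene. Its carbene carbon is labelled C2. The whole is a singly charged cation, taken without a counterion. In the start the plus sign stands on Au5, and in the end it stands on N4. The step is the attack of an ortho heteroatom on an aryl alkyne bound to gold. By the drawing, C1-N4 forms while Au5-C1 breaks. In the end drawing, N4, C1, C3 and two benzene carbons make a five-membered ring, and Au5 sits on C3.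

How far apart are the two atoms of the new bond, and how far does the gold travel from C1? C1-N4 is 2.31 Å at the transition state and 1.52 Å after the step. At the transition state Au5-C1 reads 2.79 Å; it is 2.25 Å before the step and 3.11 Å after the step. What happens on the other alkyne carbon? Au5-C3 runs from 2.24 Å through 2.08 Å in the transition state to 2.04 Å. The angle Au5-C3-C1 reads 111° in the transition structure, against 74° before the step and 133° after the step. What becomes of the triple bond between C3 and C1? At the transition state C3-C1 comes to 1.26 Å; it is 1.23 Å before the step and 1.33 Å after the step. Does the carbene carbon stay on the metal, and what angle does it make there with C3? Au5-C2 is 2.03 Å before the step, 2.03 Å at the saddle point and 2.04 Å after the step. At the saddle point the angle C2-Au5-C3 is 170°, after the step 171°.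

OrbMol v2 imitates ωB97M-V/def2-TZVPD; a small network taught at this level on similar steps corrected its electronic energies. What does the step cost? Counting starts at the starting minimum, in gas-phase electronic energy. The step has a 15.9 kcal/mol barrier. One initial conformer lies behind the barrier. The end faces a barrier that comes to 19.7 kcal/mol for the way back. Where does the end lie on this scale? The end lies 3.8 kcal/mol below the start. Zero-point energy is left out of the electronic energies.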